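What can be read off before any number? In `[CH2:6]=[C:5]=O` the carbon C5 carries the oxygen of a carbonyl, and next to it stands the methylene end C6. In `[O:4]=[C:2]=CF` the central carbon C2 carries O4, and the carbon next to C2 bears the fluorine and one hydrogen. The new bonds are C6-C2 and C5-O4, while C6-C5 drops to a single bond and C2-O4 drops to a single bond. The drawn product `O=[C:5]1[CH2:6]/[C:2](=C\F)[O:4]1` holds a four-membered ring. The carbon with the fluorine stays outside that ring, double-bonded to C2. As drawn, from left to right, this step is a [2+2] cycloaddition of two ketenes to a 4-alkylidene beta-lactone (the diketene type).

The forecaster reasoned that the fluorine near C2 would make C2 a better acceptor for C6. The forecaster argued that two pi bonds would be traded for two sigma bonds, and that the new ring would take back part of that gain. It expected a clearly downhill reaction. The forecaster reasoned that two cumulated pi bonds would have to be given up on the way to the saddle point, and it expected a barrier somewhat above the energy released.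

What has to be known next? The height of the saddle point, and the zero beneath it. What follows is electronic energy at ωB97M-V/def2-TZVP on geometries from B3LYP-D3(BJ)/def2-SVP in the gas phase wherever nothing else is named, with each barrier counted from the separated molecules. For this step the calculation arrives at a barrier of 10.6 kcal/mol in electronic energy above the separated molecules at ωB97M-V/def2-TZVP//B3LYP-D3(BJ)/def2-SVP in the gas phase. The blind forecast of 28.0 kcal/mol for the barrier in electronic energy above the separated molecules at ωB97M-V/def2-TZVP//B3LYP-D3(BJ)/def2-SVP in the gas phase was 17.4 kcal/mol too high. And what does closing the ring release? The step has a reaction energy in electronic energy between the separate, relaxed molecules of the two sides at ωB97M-V/def2-TZVP//B3LYP-D3(BJ)/def2-SVP in the gas phase that comes to -38.6 kcal/mol. The blind forecast of -24.0 kcal/mol for the reaction energy in electronic energy between the separate, relaxed molecules of the two sides at ωB97M-V/def2-TZVP//B3LYP-D3(BJ)/def2-SVP in the gas phase was 14.6 kcal/mol too high.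

A sceptic now asks about the zero itself. Where else can the count begin? The same saddle point has a barrier of 13.0 kcal/mol in electronic energy above the complex of the two partners at ωB97M-V/def2-TZVP//B3LYP-D3(BJ)/def2-SVP in the gas phase. How far apart do the two zeros lie? Counted from the complex of the two partners the barrier in electronic energy at B3LYP-D3(BJ)/def2-SVP in the gas phase is 4.5 kcal/mol higher than counted from the separated molecules. Keep basis-set superposition in mind: with a double-zeta basis, partners that sit close use each other's basis functions, so the complex and the saddle point both come out a few kcal/mol too low relative to the separated molecules.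

Next comes the method. With the structures held fixed, what does each choice of functional and basis set give? With the saddle point and the minima on both sides kept as optimised at B3LYP-D3(BJ)/def2-SVP, the barrier in electronic energy above the separated molecules in the gas phase comes to 8.6 kcal/mol at B3LYP-D3(BJ)/def2-SVP, 9.0 kcal/mol at M06-2X/6-31G(d), 11.0 kcal/mol at M06-2X/def2-TZVP, 6.2 kcal/mol at PBE0-D3(BJ)/def2-TZVP and 10.6 kcal/mol at ωB97M-V/def2-TZVP. And what does each swap do against the method that made the geometries? Going from B3LYP-D3(BJ)/def2-SVP to M06-2X/6-31G(d)//B3LYP-D3(BJ)/def2-SVP, in electronic energy in the gas phase, moves the barrier, counted from the separated molecules, by 0.4 kcal/mol, which counts as about the same. Going from B3LYP-D3(BJ)/def2-SVP to M06-2X/def2-TZVP//B3LYP-D3(BJ)/def2-SVP, in electronic energy in the gas phase, raises the barrier, counted from the separated molecules, by 2.4 kcal/mol, and going from B3LYP-D3(BJ)/def2-SVP to PBE0-D3(BJ)/def2-TZVP//B3LYP-D3(BJ)/def2-SVP, in electronic energy in the gas phase, lowers the barrier, counted from the separated molecules, by 2.4 kcal/mol.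

One question remains: what happens once a continuum surrounds the molecules? Going from the gas phase to a conductor-like polarizable continuum model of toluene at B3LYP-D3(BJ)/def2-SVP, in electronic energy, lowers the barrier, counted from the separated molecules, by 3.5 kcal/mol, and going from the gas phase to the SMD (solvation model based on density) continuum model of toluene at B3LYP-D3(BJ)/def2-SVP, in electronic energy, lowers the barrier, counted from the separated molecules, by 3.8 kcal/mol. Going from the gas phase to a conductor-like polarizable continuum model of acetonitrile at B3LYP-D3(BJ)/def2-SVP, in electronic energy, lowers the barrier, counted from the separated molecules, by 6.6 kcal/mol, and going from the gas phase to the SMD (solvation model based on density) continuum model of acetonitrile at B3LYP-D3(BJ)/def2-SVP, in electronic energy, lowers the barrier, counted from the separated molecules, by 7.5 kcal/mol.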